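`N[C:4](O)=[O:3].O=[C:7]=[N:5]O`

Two bonds have to be made in this step, and no bond is given up altogether: C4-N5 forms and O3-C7 forms. The partners are `N[C:4](O)=[O:3]` and `O=[C:7]=[N:5]O`, and the product is `N[C@:4]1(O)[O:3][C:7](=O)[N:5]1O`. As drawn, C4 and O3 are the two ends of the carbonyl group of the one molecule, with an amino group and a hydroxyl group also standing on C4. N5 and C7 are neighbours in the cumulated chain of the other molecule, where N5 bears a hydroxyl group and C7 a terminal oxygen. The C4-O3 bond drops to a single bond, and the N5-C7 bond drops to a single bond as well, while the outer carbonyl group on C7 stays as it is drawn. At the saddle point the reacting atoms C4, O3, C7 and N5 form a ring of four atoms.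

The saddle point and the minima on both sides were optimised at B3LYP-D3(BJ)/def2-SVP; every other level discussed below enters as a single point on those geometries. What this case can show is thereby limited to one matter. How high is the barrier at the level of the geometries? In which direction, and by what amount, does the number move when each of the other three levels takes its place? For the convention of all that comes next, the level is B3LYP-D3(BJ)/def2-SVP in the gas phase and the energies are given in electronic energy, unless something else is named; a barrier is counted from the separated molecules.

The shifts are taken before the barriers themselves, beginning with the level that keeps the basis set of the geometries: set against B3LYP-D3(BJ)/def2-SVP, B3LYP/def2-SVP//B3LYP-D3(BJ)/def2-SVP raises the barrier, counted from the separated molecules, by 3.9 kcal/mol, both in electronic energy in the gas phase. Next come the two levels with the other basis set. The calculation gives that, set against B3LYP-D3(BJ)/def2-SVP, M06-2X/def2-TZVP//B3LYP-D3(BJ)/def2-SVP raises the barrier, counted from the separated molecules, by 2.4 kcal/mol, both in electronic energy in the gas phase. For the remaining level the calculation gives that, set against B3LYP-D3(BJ)/def2-SVP, ωB97M-V/def2-TZVP//B3LYP-D3(BJ)/def2-SVP raises the barrier, counted from the separated molecules, by 1.7 kcal/mol, both in electronic energy in the gas phase.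

These are three levels set against one, for one saddle point, and nothing beyond that is claimed. As for the barriers themselves, the calculation gives that, with the saddle point and the minima on both sides kept as optimised at B3LYP-D3(BJ)/def2-SVP, the barrier in electronic energy above the separated molecules in the gas phase comes to 17.5 kcal/mol at B3LYP-D3(BJ)/def2-SVP, 21.4 kcal/mol at B3LYP/def2-SVP, 19.9 kcal/mol at M06-2X/def2-TZVP and 19.2 kcal/mol at ωB97M-V/def2-TZVP.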